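`FC(F)(F)c1ccc([N:2]=[N+:1]=[N-:3])cc1.NC(=O)[CH:4]=[CH2:6]`

I start with the ring. Five atoms take part: N2, N1 and N3 of the azide, C4 and C6 of the alkene. Going round, the ring runs N2, N1, N3, C6, C4 and back to N2.

Now the molecules. The azide is `FC(F)(F)c1ccc([N:2]=[N+:1]=[N-:3])cc1`. N2 carries the aryl ring, which has a trifluoromethyl group at the position opposite. N1 is the middle nitrogen with the formal positive charge. N3 is the end nitrogen with the formal negative charge. The alkene is `NC(=O)[CH:4]=[CH2:6]`. C4 bears the amide group. C6 is the methylene end.

The product is `NC(=O)[C@H:4]1[N:2](c2ccc(C(F)(F)F)cc2)[N:1]=[N:3][CH2:6]1`. I read off what is linked to what. N2 is now joined to C4. N3 is now joined to C6. That gives me the two new bonds: N2-C4 forms and N3-C6 forms. C4-C6 drops to a single bond. N2-N1 drops to a single bond as well. The product ring has five members, and C4 in it is a stereocentre bearing the amide group. The calculation has the amide carbonyl group s-cis to the reacting C4-C6 double bond in this transition state.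

I write down my questions. How high is the barrier? Where on the path does the transition state lie? How long are the two new bonds at each place I stop? Does the path have one stage or several?

I need conventions. On energies, what follows is electronic energy at B3LYP-D3(BJ)/def2-SVP in the gas phase wherever nothing else is named, with each barrier counted from the complex of the two partners. On bonding, by bond order is meant the Wiberg bond order in the IAO basis.

I walk from the reactant end. My stop on the climb is a place where both nitrogen-carbon contacts can be checked side by side. In the calculation, at 27% of the stretch of the path in which the bonds change the electronic energy at B3LYP-D3(BJ)/def2-SVP in the gas phase is 17.5 kcal/mol above the complex of the two partners, with N2-C4 at 2.38 Å (bond order 0.14), N3-C6 at 2.22 Å (0.21).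

Next I want the top itself. Where is it? The computed path says that the transition state lies at 45% of the stretch of the path in which the bonds change. And judged by how far the bond changes have come, the transition state is early.

How high is that top? The path's own level yields a barrier in electronic energy above the complex of the two partners at B3LYP-D3(BJ)/def2-SVP in the gas phase that comes to 20.6 kcal/mol. On the same geometry, the second level yields a barrier in electronic energy above the complex of the two partners at ωB97M-V/def2-TZVP//B3LYP-D3(BJ)/def2-SVP in the gas phase that comes to 24.5 kcal/mol.

Now each new bond by its own marker. How far along the path does each one get to the middle of its change? For the bond at the amide-bearing carbon, N2-C4 reaches half of its change at 62% of the stretch of the path in which the bonds change. For the bond at the methylene end, N3-C6 reaches half of its change at 48% of that stretch.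

Is there any resting place between the partners and the ring? On that point, the path has a single stage.

I move on past the top. What I want to see now is the same pair of contacts on the product side, and the energy that goes with them. Here, at 77% of the stretch of the path in which the bonds change the electronic energy at B3LYP-D3(BJ)/def2-SVP in the gas phase is 7.9 kcal/mol above the complex of the two partners, with N2-C4 at 1.90 Å (bond order 0.65), N3-C6 at 1.60 Å (0.88).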